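`[H]/N=C\[CH:2]([OH:6])[C:7](O)=[O:3]`

What barrier does the step below have at each of two levels of calculation, where does the change between them stand among the steps of its class, and what allowance does that give for a next step of the class? On the reacting carbon C2 of `[H]/N=C\[CH:2]([OH:6])[C:7](O)=[O:3]>>[H]/N=C\[C:2](=[O:6])[CH:7](O)[OH:3]` sit a hydrogen, H2, and a hydroxyl group made of O6 and H6, and C2 has the imine carbon on one side and the carboxyl carbon C7 on the other. A carbon-hydrogen bond forms, a hydrogen-oxygen bond forms, a carbon-hydrogen bond breaks, a hydrogen-oxygen bond breaks, a carbon-oxygen single bond becomes a double bond and a carbon-oxygen double bond becomes a single bond: this step and the other members of its class, steps that start from one molecule, taken from two public data sets and computed anew, share this pattern of bonds. The sorting looks at the changing bonds and at which of them share an atom, at nothing beyond in the molecule; the members hold up to 10 non-hydrogen atoms. The reactant is a chain of three carbons, with the imine group, its nitrogen bearing a hydrogen, at one end and the carboxylic acid at the other. C7 bears the carbonyl oxygen O3. Two hydrogens change place. H2 passes from C2 to C7: C2-H2 breaks and C7-H2 forms. H6 passes from O6 to O3: O6-H6 breaks and O3-H6 forms. C2-O6 rises to a double bond, and C7-O3 drops to a single bond. At the saddle point the reacting atoms C2, H2, C7, O3, H6 and O6 form a ring of six atoms. The product is a ketone at C2, and C7 now bears the former H2 and two hydroxyl groups. On geometries from B3LYP-D3(BJ)/def2-SVP throughout: electronic energies in the gas phase, with barriers from the minimum at the reactant end of the path. This step's barrier is 58.8 kcal/mol at M06-2X/def2-TZVP and 58.1 kcal/mol at ωB97M-V/def2-TZVP: it moves by -0.7 kcal/mol. Over 80 steps of the class, computed alike, that change has a median of -0.9 kcal/mol; its middle eight tenths run from -1.5 kcal/mol to -0.3 kcal/mol: this step lies inside that span. Take the barrier at M06-2X/def2-TZVP of a next step computed alike and add the median of its class; the barrier at ωB97M-V/def2-TZVP should lie within 0.6 kcal/mol of that: it held in eight of ten or more of these steps. With nothing added this step's barriers at M06-2X/def2-TZVP and at ωB97M-V/def2-TZVP lie 0.7 kcal/mol apart; once the median is added the distance is 0.2 kcal/mol (the sum: 57.9 kcal/mol): within the allowance. The 80 steps counted include this step.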